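The hydrogen member is drawn as `C[c:11]1[n:5][n:3][cH:9][n:8][n:4]1.[CH:2]#[CH:6]>>C[C@@:11]12[N:5]=[N:3][C@@H:9]([N:8]=[N:4]1)[CH:6]=[CH:2]2`, and the 2-pyridyl member as `C[c:11]1[n:5][n:3][cH:9][n:8][n:4]1.c1ccc([C:2]#[CH:6])nc1>>C[C@:11]12[N:5]=[N:3][C@H:9]([N:8]=[N:4]1)[CH:6]=[C:2]2c1ccccn1`. As drawn, from left to right, either reaction is a Diels-Alder reaction of an azine with an alkyne.

The single change between the two structures is the group on C2 of the alkyne: a hydrogen atom in the hydrogen member, and in the 2-pyridyl member a pyridine ring bonded through the carbon next to its ring nitrogen. C6, the other alkyne carbon, bears a hydrogen atom in both members. The azine is the same in both: a tetrazine, a six-membered ring of four nitrogen atoms and two carbon atoms, with a methyl group on one of the carbons. In its labelled form, C11 bears the methyl group and C9 a hydrogen atom; these two carbons stand opposite each other in the ring, linked through N5 and N3 on one side and through N4 and N8 on the other. Two bonds form, C11-C2 and C9-C6, and the drawing shows no bond breaking outright. C2 is one end of the new bond C11-C2, so the changed group sits directly on an atom that gains a bond. C11-N5, C11-N4, N3-C9 and N8-C9 drop to single bonds, N5-N3 and N4-N8 rise to double bonds, and C2-C6 goes from a triple to a double bond. Each product is a bicyclic cage with C11 and C9 as bridgeheads, linked by three two-atom bridges: N5 with N3, N4 with N8, and C2 with C6.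

The barriers are given in electronic energy, in the gas phase; at 1.0 kcal/mol or less a gap counts as too close to call; the two barriers have the same kind of zero: the separated molecules; each structure is the one optimised at B3LYP-D3(BJ)/def2-SVP, whatever the level of its energy. The hydrogen member comes to a barrier of 14.2 kcal/mol at B3LYP-D3(BJ)/def2-SVP, the 2-pyridyl member to one of 12.5 kcal/mol; the 2-pyridyl member's is the lower by 1.7 kcal/mol. The barriers at ωB97M-V/def2-TZVP are 17.9 kcal/mol for the hydrogen member and 17.6 kcal/mol for the 2-pyridyl member; at 0.3 kcal/mol apart the two are too close to call. Between B3LYP-D3(BJ)/def2-SVP and ωB97M-V/def2-TZVP the two barriers move by +3.7 kcal/mol (the hydrogen member) and +5.1 kcal/mol (the 2-pyridyl member); the 2-pyridyl member's barrier less the hydrogen member's makes a gap of -1.7 kcal/mol before the change and of -0.3 kcal/mol after, a move of 1.4 kcal/mol. Across 150 counted pairs of 119 reactions in this class, 4.1 kcal/mol is the median size of a barrier's move and 0.5 kcal/mol that of a gap's; eight of ten gaps move by 1.2 kcal/mol or less; of the 74 pairs with a called gap at B3LYP-D3(BJ)/def2-SVP the order is the same at ωB97M-V/def2-TZVP for 60, the other way round for none and too close to call for 14; the class's count takes in this pair too. Where a further pair of the class comes in, take the gap at B3LYP-D3(BJ)/def2-SVP as the estimate of the gap at ωB97M-V/def2-TZVP, usually to within 1.2 kcal/mol; a barrier by itself moves by 4.1 kcal/mol in the median, at least twice as far as a gap (0.5 kcal/mol); these numbers leave aside how near either level comes to the truth. Worked on this pair: a move of 1.4 kcal/mol, beyond the allowance of 1.2 kcal/mol; the order of the two is called at B3LYP-D3(BJ)/def2-SVP and too close to call at ωB97M-V/def2-TZVP.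

How often such an estimate holds was counted on some computed cases of the class; for further cases it may hold less often.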